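`CCOC(=O)[N-:9]/[N+:3](C)=[N:1]/C.C[C:8]#[CH:6]>>CCOC(=O)[N:9]1[N:3](C)[N:1](C)[C:8](C)=[CH:6]1`

`C/[N:1]=[N+:3](\C)[N-:9]c1ccccc1.C[C:8]#[CH:6]>>C[N:1]1[N:3](C)[N:9](c2ccccc2)[CH:6]=[C:8]1C`

Each of the two reactions drawn here, read from left to right, is a 1,3-dipolar cycloaddition of an azimine to an alkyne.

Both members use the same alkyne, propyne, and the same three-nitrogen chain. In each azimine, N1 carries a methyl group and is double-bonded to N3; N3 carries a second methyl group and the formal positive charge, and is singly bonded to N9, which carries the formal negative charge. In propyne, C8 carries the methyl group and C6 is the terminal carbon with its hydrogen. In both reactions, two bonds form: N1-C8 and N9-C6. No bond breaks. The N1-N3 double bond drops to a single bond, and the C8-C6 triple bond drops to a double bond. The one group that changes is the group on N9. The ethoxycarbonyl member has an ester group there, joined to N9 through its carbonyl carbon; the phenyl member has a phenyl ring, joined through a ring carbon. That group sits directly on an atom that gains a bond. Each product is a neutral five-membered ring of N1, N3, N9, C6 and C8, with methyl groups on N1, N3 and C8 and a hydrogen on C6. The ethoxycarbonyl member's product keeps its ester group on N9, and the phenyl member's product keeps its phenyl ring there.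

The level and the medium stay the same throughout: B3LYP-D3(BJ)/def2-SVP, in the gas phase; no lower barrier is named where the two lie within 1.0 kcal/mol; both kinds of energy are asked on one set of geometries, optimised at B3LYP-D3(BJ)/def2-SVP, with the harmonic frequencies from there; the zero of both barriers is the separated molecules; the free energies are for 298.15 K, each molecule taken as an ideal gas at 1 atm; at the saddle point the two molecules move as one: of two molecules' translation and rotation only one molecule's is left, and the free energy counts that loss where the electronic energy does not.

In electronic energy the barrier is 7.2 kcal/mol for the ethoxycarbonyl member and 10.2 kcal/mol for the phenyl member, a gap of 3.0 kcal/mol with the ethoxycarbonyl member as the lower.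

The ethoxycarbonyl member comes to a barrier of 20.9 kcal/mol in free energy, the phenyl member to one of 23.3 kcal/mol; the ethoxycarbonyl member's is the lower by 2.4 kcal/mol.

The ethoxycarbonyl member's barrier moves by +13.7 kcal/mol from electronic energy to free energy, the phenyl member's by +13.1 kcal/mol; with its sign, as the phenyl member's barrier less the ethoxycarbonyl member's, the gap reads +3.0 kcal/mol and then +2.4 kcal/mol: a move of 0.6 kcal/mol.

For the 532 pairs counted in this class, which 359 reactions make up, the sizes of the moves have these medians: 13.1 kcal/mol for a barrier, 0.5 kcal/mol for a gap; for eight of ten gaps the move is 1.0 kcal/mol or less; the order that is called in electronic energy, in 355 pairs, stands in free energy in 315, is turned round in 1 and is too close to call in 39; the count holds this pair too.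

Where a further pair of the class comes in, the estimate of the gap in free energy is the gap in electronic energy, to within 1.0 kcal/mol in eight cases of ten; a barrier by itself moves by 13.1 kcal/mol in the median, at least twice as far as a gap (0.5 kcal/mol); the 1.0 kcal/mol comes from the spread of the gaps' moves and holds nothing of the error of the harmonic treatment.

Worked on this pair: a move of 0.6 kcal/mol, within the 1.0 kcal/mol that eight of ten keep; the pair's order holds: the ethoxycarbonyl member has the lower barrier in electronic energy and in free energy.

How often such an estimate holds was counted on some computed cases of the class; for further cases it may hold less often.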